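`CC(C)[C:6]#[N+:9][O-:5].FC(F)(F)[C:4]#[CH:3]>>CC(C)[c:6]1[n:9][o:5][cH:3][c:4]1C(F)(F)F`

`COc1ccc([C:6]#[N+:9][O-:5])cc1.FC(F)(F)[C:4]#[CH:3]>>COc1ccc(-[c:6]2[n:9][o:5][cH:3][c:4]2C(F)(F)F)cc1`

As drawn, from left to right, either reaction is a 1,3-dipolar cycloaddition of a nitrile oxide to an alkyne.

One group is all that changes between the two drawings: the isopropyl member has an isopropyl group on C6, and the 4-methoxyphenyl member has a 4-methoxyphenyl group there, a benzene ring joined to C6 through one ring carbon, with a methoxy group on the ring carbon opposite. The rest of the nitrile oxide is common to both. C6 is triply bonded to N9, N9 carries a positive formal charge and is bonded to O5, and O5 carries a negative formal charge. The partner is also the same molecule in both reactions, a terminal alkyne. C3 carries a hydrogen, C4 carries a trifluoromethyl group, and a triple bond joins C3 to C4.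

Two new bonds form in each reaction: C6-C4 and O5-C3. No pair of bonded atoms comes apart. C6-N9 is drawn as a triple bond on the left and a double bond on the right, and C4-C3 is drawn the same way. The changed group therefore sits directly on C6, an atom that takes on a new bond. Each product is an isoxazole, a five-membered ring of C6, N9, O5, C3 and C4. C3 keeps its hydrogen, and the trifluoromethyl group on C4 stands next to C6, which carries the isopropyl group in one product and the 4-methoxyphenyl group in the other.

One set of geometries, from B3LYP-D3(BJ)/def2-SVP, serves both levels; both members' barriers are counted from the separated molecules; gaps of 1.0 kcal/mol or less are left uncalled; electronic energy and the gas phase apply to every barrier here.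

The isopropyl member's barrier stands at 12.5 kcal/mol and the 4-methoxyphenyl member's at 13.8 kcal/mol at M06-2X/def2-TZVP; between the two lies a gap of 1.3 kcal/mol, the isopropyl member being the lower.

At ωB97M-V/def2-TZVP, the isopropyl member has a barrier of 9.5 kcal/mol and the 4-methoxyphenyl member one of 10.2 kcal/mol; with 0.7 kcal/mol between the two, the barriers are too close to call.

From M06-2X/def2-TZVP to ωB97M-V/def2-TZVP the isopropyl member's barrier moves by -3.0 kcal/mol and the 4-methoxyphenyl member's by -3.6 kcal/mol: the gap (the 4-methoxyphenyl member's barrier less the isopropyl member's) goes from +1.3 kcal/mol to +0.7 kcal/mol and so moves by 0.6 kcal/mol.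

Among 343 counted pairs that 235 reactions of the class form, a barrier's move has a median size of 3.1 kcal/mol, a gap's move one of 0.2 kcal/mol, and eight of ten gaps move by no more than 0.5 kcal/mol; of the 170 pairs with a called gap at M06-2X/def2-TZVP the order is the same at ωB97M-V/def2-TZVP for 153, the other way round for none and too close to call for 17; this pair is among those counted.

Turning to a further pair of the class, the gap at M06-2X/def2-TZVP stands for the gap at ωB97M-V/def2-TZVP, give or take 0.5 kcal/mol in eight cases of ten; the barriers themselves move at least twice as far: 3.1 kcal/mol in the median against 0.2 kcal/mol; the 0.5 kcal/mol comes from the spread of the gaps' moves and says nothing of the error of either level.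

This pair's gap moves by 0.6 kcal/mol, beyond the allowance of 0.5 kcal/mol; and the order that is called at M06-2X/def2-TZVP cannot be called at ωB97M-V/def2-TZVP.

How often such an estimate holds was counted on some computed cases of the class; for further cases it may hold less often.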